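`CC(=O)[C:2]1=[CH:6][C@H:8]2[CH:1]=[C:10](c3ccccc3)[C@@H:4]1[C:9](=O)[O:11]2`

An acetyl group sits on C2 and a phenyl group on C10, and both of these atoms are bonded to the bridgehead carbon C4 in the step `CC(=O)[C:2]1=[CH:6][C@H:8]2[CH:1]=[C:10](c3ccccc3)[C@@H:4]1[C:9](=O)[O:11]2>>O=[C:9]=[O:11].CC(=O)[c:2]1[cH:4][c:10](-c2ccccc2)[cH:1][cH:8][cH:6]1`. The step drawn here, read from left to right, is a retro-Diels-Alder loss of carbon dioxide from the bicyclic adduct of a 2-pyrone and an alkyne.

What holds the reactant together? Two bridgehead carbons, C4 and C8, each bearing one hydrogen, are linked by three bridges of two atoms each. One bridge is C2 and C6, joined by a double bond, with the acetyl group on C2 and a hydrogen on C6. The second is C10 and C1, also joined by a double bond, with the phenyl group on C10 and a hydrogen on C1. The third is the lactone bridge: C9, which carries a carbonyl oxygen, and the ring oxygen O11, with C9 bonded to C4 and O11 bonded to C8. Any two bridges make a ring of six members with the bridgeheads, and the two carbon bridges make the all-carbon ring.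

Which bonds are cut? Two, both joining the lactone bridge to a bridgehead: C4-C9 breaks and C8-O11 breaks. The acetyl and phenyl groups keep their bonds to C2 and C10.

What becomes of C9 and O11? They leave as carbon dioxide, `O=[C:9]=[O:11]`: O11-C9 rises to a double bond, beside the carbonyl bond that C9 already carries.

What becomes of the all-carbon ring? C4-C10, C4-C2, C1-C8 and C8-C6, single as drawn, gain double-bond character, and C2-C6 and C10-C1, double as drawn, drop to the bond order of the new ring. The product `CC(=O)[c:2]1[cH:6][cH:8][cH:1][c:10](-c2ccccc2)[cH:4]1` is a ketone with a new benzene ring, in which C4 bears its hydrogen between the acetyl-bearing C2 and the phenyl-bearing C10, and C8, C6 and C1 bear one hydrogen each.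

Counted from the reactant at its lowest located minimum; in this class one molecule passes through the saddle point; all at B3LYP-D3(BJ)/def2-SVP, geometries and harmonic frequencies too, as an ideal gas at 298.15 K and 1 atm. A Gibbs free energy of activation adds to the electronic barrier the changes in zero-point energy, thermal enthalpy and, times minus the temperature, entropy. In electronic energy 15.0 kcal/mol, in free energy 13.5 kcal/mol: this reaction's correction comes to -1.5 kcal/mol. Four in five of 163 counted reactions of the class show a correction from -2.2 kcal/mol to -1.5 kcal/mol, median -1.9 kcal/mol; here it lies at the upper end of that range. A margin of 0.4 kcal/mol around the electronic barrier less 1.9 kcal/mol took in at least four in five of these reactions: keep it for a further reaction. What the median correction gives here, 13.1 kcal/mol, misses the computed 13.5 kcal/mol by 0.4 kcal/mol: inside the margin.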